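`CO/[CH:1]=[CH:3]/[CH2:7][S:5][C:8]#[N:4]`

The bonds to be made and broken, N4-C1 and S5-C7, are read off `CO/[CH:1]=[CH:3]/[CH2:7][S:5][C:8]#[N:4]>>CO[C@H:1]([CH:3]=[CH2:7])[N:4]=[C:8]=[S:5]`. As drawn, from left to right, this step is a [3,3]-sigmatropic rearrangement of an allylic cyanate or thiocyanate to an isocyanate or isothiocyanate. The reactant `CO/[CH:1]=[CH:3]/[CH2:7][S:5][C:8]#[N:4]` is an allylic thiocyanate: a chain of C1, C3 and C7 with a double bond between C1 and C3, a methoxy group on C1, and a methylene carbon C7 that bears sulfur S5, which in turn bears the cyano group of C8 and N4. The methoxy group and C7 are drawn on opposite sides of the double bond. The product `[CH2:7]=[CH:3][C@H:1]([N:4]=[C:8]=[S:5])OC` is an allylic isothiocyanate. N4-C1 is the new bond, and S5-C7 is lost. C1-C3 drops to a single bond, and C3-C7 rises to a double bond. N4-C8 is a triple bond in the reactant and a double bond in the product, and C8-S5 rises to a double bond. In the product C1 has four different partners, the methoxy oxygen, one hydrogen, C3 and N4, and is drawn as a single stereoisomer. The six atoms C1, C3, C7, S5, C8 and N4 make up the ring of the transition state. Electronic energies in the gas phase are used throughout; the two levels differ in how the energy is computed, not in the structures: the geometries are those of B3LYP-D3(BJ)/def2-SVP; a reaction energy is the difference between the reactant and the product, each at its lowest located minimum. At B3LYP-D3(BJ)/def2-SVP this step's reaction energy is -7.0 kcal/mol; at ωB97M-V/def2-TZVP it is -1.3 kcal/mol; that is a shift of +5.7 kcal/mol. Over 378 counted steps of this class, the shift has its median at +5.6 kcal/mol; +2.3 kcal/mol to +8.8 kcal/mol holds eight of ten; this step, one of those counted, lies inside that span. For a further step of this class, its reaction energy at B3LYP-D3(BJ)/def2-SVP plus 5.6 kcal/mol stands for the one at ωB97M-V/def2-TZVP, allowing 3.3 kcal/mol (how far that span reaches from its median); what the margin covers is the shift's spread among the counted steps, not the error of either level. For this step the rule yields -7.0 kcal/mol plus 5.6 kcal/mol, that is -1.4 kcal/mol, against -1.3 kcal/mol at ωB97M-V/def2-TZVP, a gap of 0.1 kcal/mol, inside the margin.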